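`COC(OC)[N:5]([CH:2]=[O:3])[Si:4](C)(C)C`

Which groups sit at the reacting atoms? N5 carries three substituents: a dimethoxymethyl group, a formyl group made up of C2 and O3, and a trimethylsilyl group attached through Si4. C2 bears one hydrogen and is doubly bonded to O3. The reaction as drawn is `COC(OC)[N:5]([CH:2]=[O:3])[Si:4](C)(C)C>>COC(OC)/[N:5]=[CH:2]/[O:3][Si:4](C)(C)C`.

The step drawn here, read from left to right, is a 1,3-shift of a silyl group from nitrogen to oxygen.

What is the molecule on each side? On the left stands `COC(OC)[N:5]([CH:2]=[O:3])[Si:4](C)(C)C`, a formamide whose nitrogen bears a silyl group and a dimethoxymethyl group. On the right stands `COC(/[N:5]=[CH:2]/[O:3][Si:4](C)(C)C)OC`, a silyl imidate, in which C2 is doubly bonded to N5 and singly bonded to O3.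

Which bonds are new, and which are gone? Si4-O3 is the new bond on the product side, and Si4-N5 is lost. N5-C2 rises to a double bond, and C2-O3 drops to a single bond.

What surrounds each reacting atom on the product side? N5 has two neighbours, C2 and the acetal carbon of the dimethoxymethyl group. O3 also has two neighbours, C2 and Si4, and it links the carbon of the imidate to the silicon, which bears three methyl groups.

Each reaction energy is taken between the reactant and the product, each at its lowest located minimum; all energies are electronic energies in the gas phase; the two levels differ in how the energy is computed, not in the structures: the geometries are those of B3LYP-D3(BJ)/def2-SVP. This step's reaction energy is 5.6 kcal/mol at B3LYP-D3(BJ)/def2-SVP and 2.7 kcal/mol at B3LYP-D3(BJ)/def2-TZVP; the shift is -2.9 kcal/mol. In this class, with 198 steps counted, the same change of level shifts the reaction energy by -1.7 kcal/mol in the median, by -2.3 kcal/mol to -1.5 kcal/mol in eight of ten; this step, one of those counted, lies under that span. On a further step of the class, take 1.7 kcal/mol off its reaction energy at B3LYP-D3(BJ)/def2-SVP to estimate the one at B3LYP-D3(BJ)/def2-TZVP, usually to within 0.6 kcal/mol, as far as that span reaches from the median; the margin tells how well the one level can stand in for the other in this class, not how accurate either is. For this step the rule yields 5.6 kcal/mol less 1.7 kcal/mol, that is 3.9 kcal/mol, against 2.7 kcal/mol at B3LYP-D3(BJ)/def2-TZVP; the two values lie 1.2 kcal/mol apart, outside the margin.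

How often such an estimate holds was counted on some computed cases of the class; for further cases it may hold less often.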